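`[CoH:1]<-1(<-[C-:3]#[O+])(<-[P:4](C)(C)C)(<-[CH:6](=[CH2:5]1)c1c2c(ccc1)cc(cc2)CC1N[S@@](ON=1)=O)<-[C-]#[O+]`

The organic partner is an aryl alkene held side-on by Co1 through C5 and C6, with a naphthyl group on C6 and, on the far ring of that naphthyl group, a methylene link to a sulfinyl heterocycle. H1 sits on Co1 as well. The step reads: `[CoH:1]<-1(<-[C-:3]#[O+])(<-[P:4](C)(C)C)(<-[CH:6](=[CH2:5]1)c1c2c(ccc1)cc(cc2)CC1N[S@@](ON=1)=O)<-[C-]#[O+]>>[Co:1](<-[P:4](C)(C)C)(<-[C-]#[O+])(<-[C-:3]#[O+])[C@H:6]([CH3:5])c1c2ccc(CC3N[S@@](ON=3)=O)cc2ccc1`. The step is an insertion of an alkene into a cobalt-hydrogen bond that gives the branched alkyl. C5-H1 forms while Co1-H1 and Co1-C5 turn into an agostic contact. The ligands on Co1 at the start include trimethylphosphine and two carbon monoxide ligands. Both geometries and energies rest on the neural network potential OrbMol v2; OrbMol v2 approximates ωB97M-V/def2-TZVPD, and a small network trained at this level on like steps corrected geometries and energies alike. At the start the alkene is already lined up with the bond from Co1 to H1. On Co1, P4 starts opposite H1, and at the end it still stands opposite H1.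

The forecaster had the drawing, the kind of step, the method and a note on the starting form, and no number. The forecaster read the start as a saturated cobalt complex, with H1 and the phosphine on the axis and the carbonyls and the side-on alkene around the equator, and it judged that insertion would give up a donor position and leave an electron-short alkyl, a cost only partly repaid by the new carbon-hydrogen and cobalt-carbon bonds. It reasoned that the strongly donating phosphine loosened the cobalt-hydrogen bond and made the hydrogen mobile, while the carbonyls kept the metal electron-poor and held the alkene less tightly. It expected little reorganisation and, on these grounds, judged the barrier modest. It reasoned that a secondary, hindered carbon on cobalt was a cost, but that a benzyl-like contact from the ipso carbon of the naphthyl ring and an agostic contact from the new methyl group would fill much of the vacancy, leaving the step only slightly uphill. It expected the remote heterocycle to remain a spectator, and it judged the saddle point to be a compact arrangement of Co1, H1 and C5, with Co1-H1 only modestly stretched and C5-H1 still long.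

How does the energy run along the path? Gas-phase electronic energy is meant, counted from the starting minimum. The step climbs over a 1.0 kcal/mol barrier. A single starting conformer lies behind the barrier. For the barrier the guess came to 8.0 kcal/mol, 7.0 kcal/mol too high. The final form faces a barrier of 3.9 kcal/mol for the way back. The second minimum sits 2.9 kcal/mol below the first. On end minus start the forecaster offered 3.0 kcal/mol, which is 5.9 kcal/mol too high. In one direction, forward or back, the barrier lies near the method's error. The electronic energies include no zero-point energy, and a hydrogen moves in this step.

Which lengths carry the change? At the top of the barrier C5-H1 is 1.68 Å, in the final form 1.24 Å. The guess for C5-H1 at the saddle point, 1.70 Å, proved 0.02 Å too long. Co1-H1 is 1.47 Å in the starting form, 1.49 Å at the top of the barrier and 1.61 Å in the final form. For Co1-H1 in the transition structure the forecast stood at 1.53 Å, 0.04 Å too long. Co1-C5 comes to 2.11 Å at the top of the barrier, against 2.17 Å in the starting form and 2.12 Å in the final form. Co1-C6 is 2.11 Å at the top of the barrier and 2.01 Å in the final form. C6-C5 runs from 1.37 Å in the starting form to 1.40 Å at the top of the barrier and to 1.46 Å in the final form. In the starting form Co1-P4 is 2.20 Å, at the top of the barrier 2.19 Å, in the final form 2.16 Å. At the top of the barrier Co1-C3 comes to 1.77 Å; it is 1.76 Å in the starting form and 1.80 Å in the final form. The drawing leaves it out, but at the end H1 and C5 are still held by Co1, an agostic contact. One arrangement of the ligands was computed. No other reactive group of the molecule was tested. The complex was taken as a singlet throughout. Which carbon ends on cobalt was set by the drawing and not found by the calculation.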